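Take the step `[CH:8]#[N+:1][CH2-:4].C/[CH:9]=[CH:2]/C=O>>C[C@@H:9]1[CH2:4][N:1]=[CH:8][C@H:2]1C=O` and start with what sits at its reacting atoms. The step drawn here, read from left to right, is a 1,3-dipolar cycloaddition of a nitrile ylide to an alkene. What does the ylide carry? C8 bears one hydrogen and is triply bonded to N1, which has a formal positive charge; C4 is a methylene end, bonded to N1, with the formal negative charge. And the alkene? C9 carries a methyl group and C2 an aldehyde group, each beside one hydrogen, and the two groups stand trans across the double bond. What is new on the product side? C8-C2 forms and C4-C9 forms, while C2-C9 drops to a single bond. The product is a five-membered ring with one nitrogen atom. The triple bond of the ylide is a double bond there, and both formal charges are gone. You will also see that C9 and C2 are drawn as stereocentres.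

The comparison is of electronic energies in the gas phase; by reaction energy is meant the difference between the separate, relaxed molecules of the two sides; only the level of the energy changes: the geometries are those of B3LYP-D3(BJ)/def2-SVP. The reaction energy of this step is -57.5 kcal/mol at B3LYP/def2-SVP, -64.0 kcal/mol at B3LYP-D3(BJ)/def2-SVP, a shift of -6.5 kcal/mol. In this class, with 262 steps counted, the median shift is -7.4 kcal/mol, with eight of ten between -9.0 kcal/mol and -6.1 kcal/mol; this step, one of those counted, lies inside that span. Given a further step of the class, take 7.4 kcal/mol off the value at B3LYP/def2-SVP, and the result estimates its reaction energy at B3LYP-D3(BJ)/def2-SVP, give or take 1.6 kcal/mol (how far the span above reaches from its median); it is the shift's spread that the margin measures: how near either level comes to the true value is another matter. This step by the rule: -57.5 kcal/mol less 7.4 kcal/mol comes to -64.9 kcal/mol, where B3LYP-D3(BJ)/def2-SVP gives -64.0 kcal/mol, 0.9 kcal/mol away, inside the margin.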